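`C[N:6]1[C:8](=[O:1])[C:7](=O)[C:5](Cl)=[C:2]1c1c(F)c(F)c(F)c(F)c1F`

Let me start with what stays put. Both reactions begin from the same five-membered ring: N6 carries a methyl group, C8 and C7 are carbonyl carbons, C5 carries a chlorine, and C2 closes the ring back to N6. Here is the pentafluorophenyl member as drawn: `C[N:6]1[C:8](=[O:1])[C:7](=O)[C:5](Cl)=[C:2]1c1c(F)c(F)c(F)c(F)c1F>>C/[N:6]=[C:2](\c1c(F)c(F)c(F)c(F)c1F)[C:5](Cl)=[C:7]=O.[C-:8]#[O+:1]`. I read off two breaking bonds, N6-C8 and C8-C7. C8 leaves with its oxygen as carbon monoxide. The open chain that remains has a ketene end at C7. N6-C2 rises to a double bond, C5-C2 drops to a single bond, C7-C5 rises to a double bond, and C8-O1 rises to a triple bond.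

One thing is changed: the group on C2. The 2-chlorophenyl member starts from `C[N:6]1[C:8](=[O:1])[C:7](=O)[C:5](Cl)=[C:2]1c1ccccc1Cl`. C2 is bonded to N6, an atom that loses a bond. I place the change next to a reacting atom, then.

Now my questions. How high is the barrier in each member? What does each transition state look like? Where does each reaction end?

I need a convention for the energies: what follows is electronic energy at ωB97M-V/def2-TZVP on geometries from B3LYP-D3(BJ)/def2-SVP in the gas phase wherever nothing else is named, with each barrier counted from the reactant at its lowest located minimum. Now the climb. From the pentafluorophenyl member to the 2-chlorophenyl member the barrier in electronic energy above the reactant at its lowest located minimum at ωB97M-V/def2-TZVP//B3LYP-D3(BJ)/def2-SVP in the gas phase goes up by 1.7 kcal/mol, from 45.6 kcal/mol to 47.3 kcal/mol.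

On to the transition states. For the bonds and charges, the bond orders are of Wiberg's kind, in the IAO basis and the charges are IAO charges, at B3LYP-D3(BJ)/def2-SVP. As for the position on the path, the transition state is late in both members. I take N6-C8 now, the bond at the atom beside the varied group. Then I take C8-C7, and then the charges on N6, C8 and C7. Do the two members part at any of these?

The two members are about the same in the share of its change in bond order that N6-C8 has made, the share of its change in bond order that C8-C7 has made, the charge on N6, the charge on C8 and the charge on C7, all at the transition state.

Where does each step end? I look at the separate molecules on the product side, the open chain and carbon monoxide. The reaction energy in electronic energy between the separate, relaxed molecules of the two sides at ωB97M-V/def2-TZVP//B3LYP-D3(BJ)/def2-SVP in the gas phase for the 2-chlorophenyl member, 35.8 kcal/mol, is higher than that for the pentafluorophenyl member, 33.5 kcal/mol.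

One more look at the barrier of this pair. The barrier in electronic energy above the reactant at its lowest located minimum at B3LYP-D3(BJ)/def2-SVP in the gas phase for the pentafluorophenyl member, 48.2 kcal/mol, is lower than that for the 2-chlorophenyl member, 49.6 kcal/mol.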